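Groups on the reacting atoms, straight off the drawing: `COC(=O)Oc1cccc(-[c:9]2[n:3][s:6][c:2](=O)[o:1]2)c1>>COC(=O)Oc1cccc([C:9]#[N+:3][S-:6])c1.O=[C:2]=[O:1]`. C9 carries a phenyl ring, and that ring has a methyl carbonate group in the meta position relative to the carbon joined to C9. C2 carries an exocyclic carbonyl oxygen. N3, S6 and O1 carry no substituent; each is bonded only to its two ring neighbours. The reactant is a neutral five-membered heterocycle: going round it gives C9, N3, S6, C2, O1 and back to C9, with C9 and N3 joined by a double bond in the drawn form. The carbonyl carbon of the methyl carbonate group is a different carbon from C2 and takes no part in the change. Two ring bonds break in the one drawn step: C9-O1 breaks and S6-C2 breaks, which splits the ring into two fragments. One fragment is carbon dioxide, made of C2, O1 and the carbonyl oxygen, and in it C2-O1 rises to a double bond. The other is an open-chain nitrile sulfide, where C9-N3 is now a triple bond, N3 bears a formal positive charge and the terminal S6 a formal negative charge.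

A card (the numbers of one class's reactions, counted together) of this reaction's class rests on 41 reactions that we have computed ourselves; each is, as drawn, a loss of carbon dioxide from a 1,3,4-oxathiazol-2-one to a nitrile sulfide; without exception they start from a 5-phenyl-1,3,4-oxathiazol-2-one with a group in the meta position. At ωB97M-V/def2-TZVP//B3LYP-D3(BJ)/def2-SVP in the gas phase, all energies are electronic; a barrier counts from the minimum at the reactant end of the path. The card's barriers have a median of 41.3 kcal/mol; eight of ten lie between 40.7 kcal/mol and 41.9 kcal/mol. Tried on its own members, each left out in turn, the median of the others misses the calculated barrier by 0.5 kcal/mol on the mean; 100% of these estimates lie within two kcal/mol. For this reaction the estimate, the median of the other members, is 41.2 kcal/mol. 42.0 kcal/mol is the barrier from this reaction's own calculation. Among the card's barriers this one lies at the upper edge of the span that holds eight of ten, within 0.1 kcal/mol of that end. At 0.8 kcal/mol too low, the estimate's miss is larger than the card's mean error of 0.5 kcal/mol. At the saddle point, eight of ten of the card's reactions show C9-O1 at 2.05 Å to 2.06 Å; estimate 2.05 Å, calculation 2.04 Å; eight of ten of the card's reactions show S6-C2 at 2.18 Å to 2.20 Å; estimate 2.19 Å, calculation 2.21 Å.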